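`C/[N:1]=[N+:2](\C)[N-:3]C(=O)C(F)(F)F.N#CC[CH:4]=[CH2:5]`

Take the two bonds that have to be made, N1-C5 and N3-C4, and find them in the reaction as drawn: `C/[N:1]=[N+:2](\C)[N-:3]C(=O)C(F)(F)F.N#CC[CH:4]=[CH2:5]>>C[N:1]1[N:2](C)[N:3](C(=O)C(F)(F)F)[C@H:4](CC#N)[CH2:5]1`. The step drawn here, read from left to right, is a 1,3-dipolar cycloaddition of an azimine to an alkene. What do you have on the left? The azimine is a chain of three nitrogens. N1 carries a methyl group and stands in a double bond to N2. N2 carries a second methyl group and the formal plus charge. N3 carries the formal minus charge and a trifluoroacetyl group, whose carbonyl carbon is bonded directly to N3. And the partner? It is a nitrile with a terminal alkene: C5 is a methylene end, and C4 bears one hydrogen and the cyanomethyl group. Which ends meet? Read the product: the methylene end goes to the nitrogen with the methyl group, and the carbon with the cyanomethyl group goes to the nitrogen with the trifluoroacetyl group. What has to be broken? As drawn, no atoms part company: N1-N2 drops to a single bond, and C5-C4 drops to a single bond. The product is a five-membered ring of three nitrogens and two carbons, and it carries no formal charges. What do you find at C4 in the product? A hydrogen, the cyanomethyl group, N3 and C5, four different substituents, so C4 is a stereocentre, drawn with one configuration. The transition state of this step has the exo shape. Every structure stays as optimised in the gas phase; a solvent model changes the energy alone; a barrier is counted from the separated molecules; every barrier here is an electronic energy at B3LYP-D3(BJ)/def2-SVP. The barrier of this step is 4.1 kcal/mol in the gas phase, 7.1 kcal/mol in a conductor-like polarizable continuum model of toluene; that makes a shift of +3.0 kcal/mol. With 203 steps of this class counted, eight of ten shifts lie from +1.0 kcal/mol to +3.5 kcal/mol, around a median of +2.3 kcal/mol; this step is one of the counted; it lies within that span. If a further step of this class is in question, the class's rule gives that step's barrier in the conductor-like model of toluene as the one in the gas phase plus 2.3 kcal/mol, the margin being 1.3 kcal/mol, the farthest that the span runs from its median; the margin is as wide as the shift scatters in the class and says nothing of a model's accuracy; the margin of this class is larger than half of its median shift (1.3 kcal/mol against 2.3 kcal/mol): in eight of ten counted steps the barrier shifts the same way, by +1.0 kcal/mol at one end and +3.5 kcal/mol at the other. Worked through for this step, 4.1 kcal/mol plus 2.3 kcal/mol equals 6.4 kcal/mol, while the conductor-like model of toluene gives 7.1 kcal/mol; the gap, 0.7 kcal/mol, lies inside the margin; with nothing added the gap would be 3.0 kcal/mol. On the same geometries the more reliable ωB97M-V/def2-TZVP gives this step a gas-phase barrier of 12.7 kcal/mol.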